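`[RhH2+:5]<-1<-2(<-[CH2:2]=[CH:6]1[C@]1(C(O)=C(C)C(S1)=O)C)(<-[P:3](CC[P:4]2(c1ccccc1)c1ccccc1)(c1ccccc1)c1ccccc1)<-[OH]C`

Next to the metal sit two hydrides, H5 and an unlabelled partner. Beside them lies the alkene C2-C6, held side-on, with C6 tied to a quaternary carbon of a five-membered ring that holds sulfur. H5 is the one I watch. I take in the whole step: `[RhH2+:5]<-1<-2(<-[CH2:2]=[CH:6]1[C@]1(C(O)=C(C)C(S1)=O)C)(<-[P:3](CC[P:4]2(c1ccccc1)c1ccccc1)(c1ccccc1)c1ccccc1)<-[OH]C>>[RhH+:5]<-1(<-[P:4](c2ccccc2)(c2ccccc2)CC[P:3]1(c1ccccc1)c1ccccc1)([C@H:6]([C@]1(C)SC(C(=C1O)C)=O)[CH3:2])<-[OH]C`. At the start Rh5 bears bis(diphenylphosphino)ethane and methanol. The step is an insertion of an alkene into one rhodium-hydrogen bond of a cationic dihydride. The alkene starts lined up with the bond from Rh5 to H5, so no turn is in the barrier. The origin of coordinates and energies is OrbMol v2, which is a neural network potential. The whole is a singly charged cation, taken without a counterion.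

The forecaster saw the drawing, the kind of step and a note on the starting form, and no number. It reasoned that H5 already lay in plane with the side-on alkene, that little reorganisation was needed, and that the saddle would be an early-to-middle, four-centred arrangement. It judged the hydride strongly activated by the other hydride and the chelating phosphines, and the bound alkene made more electrophilic by the positive charge, which pointed to a small barrier. It took the crowded quaternary ring carbon beside C6 as a brake, pushing the new secondary alkyl towards the phenyl groups on P3 and P4. It weighed a metal-hydrogen bond and a side-on alkene bond against a strong carbon-hydrogen bond and a metal-alkyl bond, and called the step clearly downhill, limited by that crowding and by the unsaturated product. It added that Rh5-H5 would stretch only a little at the saddle, as H5 stayed strongly bound to the metal during transfer.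

Now I turn to the calculation. C2-H5 forms while Rh5-H5 and Rh5-C2 turn into an agostic contact. I start with the moving atom. Rh5-H5 comes to 1.61 Å at the saddle, against 1.57 Å before the step and 1.88 Å after the step. For Rh5-H5 at the transition state the forecast stood at 1.68 Å, 0.07 Å too long. Then I look at the alkene. At the transition state Rh5-C2 reads 2.22 Å; it is 2.25 Å before the step and 2.34 Å after the step. C6-C2 is 1.38 Å before the step, 1.42 Å in the transition structure and 1.50 Å after the step. Rh5-C6 moves from 2.18 Å at the saddle to 2.09 Å after the step. Before the step the angle C6-Rh5-H5 is about 100°, at the transition state about 85°, after the step 68°. The chelate answers too. Rh5-P4 moves from 2.40 Å before the step to 2.34 Å at the transition state and to 2.23 Å after the step. Before the step Rh5-P3 is 2.26 Å, at the saddle point 2.30 Å, after the step 2.35 Å. Then I check the new bond. After the step C2-H5 comes to 1.17 Å. The drawing omits it, but at the end H5 and C2 are still held by Rh5, an agostic contact. The saddle-point length of C2-H5 is left out, as the method fixes it less well.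

Energies come last. OrbMol v2 was fitted to ωB97M-V/def2-TZVPD; a small network trained at that level on like steps corrected its electronic energies. Zero-point energy is left out of the electronic energies, and a hydrogen moves in this step. The measure is gas-phase electronic energy, from the first minimum. I get a 3.2 kcal/mol barrier. The barrier comes from one starting conformer. For the barrier the forecast was 6.0 kcal/mol, 2.8 kcal/mol too high. The second minimum sits 3.5 kcal/mol below the first. On end minus start the forecaster named -10.0 kcal/mol, which is 6.5 kcal/mol too low. I also note a return barrier of 6.7 kcal/mol. This is one step of the cycle, from a complex taken as formed. Forms with the ligands rearranged were not computed.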